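Question: for the hydrogen shift `N/[C:5](=[N:7]/[C:6]#[CH:3])[CH3:9]>>N[C:5]([N:7]=[C:6]=[CH2:3])=[CH2:9]`, how high is the barrier at each of three levels of theory when the geometries are kept the same?

Answer. One bond has to be made, C3-H9, and one has to be given up, C9-H9. In the reactant `N/[C:5](=[N:7]/[C:6]#[CH:3])[CH3:9]` the atom H9 belongs to the methyl carbon C9, which is bonded to C5. C5 is doubly bonded to N7, N7 carries C6, and C6 is triply bonded to the terminal carbon C3. In the product `N[C:5]([N:7]=[C:6]=[CH2:3])=[CH2:9]` the atom (the former H9) stands on C3. The bonds in between are redrawn along the chain. C9-C5 rises to a double bond. C5-N7 drops to a single bond. N7-C6 rises to a double bond. C6-C3 goes from a triple bond as drawn to a double bond. The amino group on C5 is drawn alike on both sides of the arrow. At the saddle point the reacting atoms C9, C5, N7, C6, C3 and H9 form a ring of six atoms.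

The saddle point and the minima on both sides of it were optimised at B3LYP-D3(BJ)/def2-SVP in the gas phase; each further level is a single point on those structures. A convention comes before any energy: unless something else is named, an energy here is an electronic energy at B3LYP-D3(BJ)/def2-SVP in the gas phase, and a barrier is counted from the minimum at the reactant end of the path.

How high is the barrier at the level of the geometry, and what does each further level make of it? Across the three levels, the barrier in electronic energy above the minimum at the reactant end of the path in the gas phase, always with the saddle point and the minima on both sides as optimised at B3LYP-D3(BJ)/def2-SVP, comes to 48.1 kcal/mol at B3LYP-D3(BJ)/def2-SVP, 49.2 kcal/mol at B3LYP/def2-SVP and 51.8 kcal/mol at ωB97M-V/def2-TZVP.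

What separates the two minima in energy? At the geometry's own level the step has a reaction energy in electronic energy between the minima at the two ends of the path at B3LYP-D3(BJ)/def2-SVP in the gas phase that comes to 1.8 kcal/mol. The next level yields a reaction energy in electronic energy between the minima at the two ends of the path at B3LYP/def2-SVP//B3LYP-D3(BJ)/def2-SVP in the gas phase that comes to 1.6 kcal/mol. The third level yields a reaction energy in electronic energy between the minima at the two ends of the path at ωB97M-V/def2-TZVP//B3LYP-D3(BJ)/def2-SVP in the gas phase that comes to 2.3 kcal/mol.

There remain the shifts of the barrier against the geometry's own level, taken in the same order. For the second level, going from B3LYP-D3(BJ)/def2-SVP to B3LYP/def2-SVP//B3LYP-D3(BJ)/def2-SVP, in electronic energy in the gas phase, raises the barrier, counted from the minimum at the reactant end of the path, by 1.2 kcal/mol. For the third, going from B3LYP-D3(BJ)/def2-SVP to ωB97M-V/def2-TZVP//B3LYP-D3(BJ)/def2-SVP, in electronic energy in the gas phase, raises the barrier, counted from the minimum at the reactant end of the path, by 3.8 kcal/mol.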